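On seeing `[H]/N=[C:9](\NC)[C:5]([CH3:7])=O` and its two fragments, the forecaster thought of a hydrogen that would have to cross a very tight ring. The drawn structures show what has to happen. H7 sits on the methyl carbon C7, which is bonded to the carbonyl carbon C5, and C5 is bonded to the amidine carbon C9. In the products `[H]/N=[CH:9]\NC` and `[CH2:7]=[C:5]=O`, the former H7 stands on C9, and C5 is no longer joined to C9. C9-H7 forms, C7-H7 breaks, C9-C5 breaks, and the reacting atoms C7, C5, C9 and H7 close a ring of four atoms.

How high did the forecaster expect the climb to be? The forecaster reasoned that a hydrogen bridging two carbons across so small a ring would suffer from poor overlap. It reasoned that the orbital receiving the hydrogen at C9 would stand roughly orthogonal to the breaking bond at C5. The forecaster judged that the substituents would offer only some relief, and that no lone pair would be placed to relay the hydrogen. The forecaster concluded that the climb would be a very costly one.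

Where along the way did the forecaster expect the saddle point? The forecaster argued that the products would lie above the reactant and that the transition state should therefore come late. The carbon-carbon bond was expected to be stretched well beyond its normal length. The hydrogen was expected to lie closer to its destination than to its origin.

What does the hydrogen look like at the optimised saddle point? The starting geometry has C7-H7 at 1.10 Å at the reactant end of the path. At the top of the path the migrating atom is found with C9-H7 at 1.46 Å at the transition state and C7-H7 at 1.66 Å. For the forming bond, the forecast of 1.45 Å for C9-H7 is 0.01 Å shorter than the calculated value and counts as a hit.

How far has the carbon skeleton opened? The bond between the amidine carbon and the carbonyl carbon starts as C9-C5 at 1.53 Å at the reactant end of the path. The saddle point shows C9-C5 at 1.85 Å at the transition state. On this distance, the forecast of 2.10 Å for C9-C5 is 0.25 Å longer than the calculated value.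

Which motion carries the system over the top? The saddle point has a single imaginary frequency of 1267i cm-1. Within that mode, of the stretching of the three forming and breaking bonds in the imaginary mode, C9-H7 makes up 61%, and of the stretching of the three forming and breaking bonds in the imaginary mode, C9-C5 makes up 2%.

How much of each bond is left? A word on definitions comes in here: by bond order is meant the Wiberg bond order in the IAO basis, by charge the IAO charge, at B3LYP-D3(BJ)/def2-SVP. Counted this way, C7-H7 has made 76% of its change in bond order at the transition state, and C9-H7 has made 31% of its change in bond order. For the carbon-carbon bond, C9-C5 has made 48% of its change in bond order. The bond within the nascent ketene appears as C5-C7 with a bond order of 1.40. Over the whole set, the three forming and breaking bonds have made 52% of their change in bond order on average. Regarding the place of the saddle point on the path, the blind forecast that the transition state would be late does not hold: the transition state is central.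

What does all this cost? The convention for the energies is the following: unless something else is named, an energy here is an electronic energy at ωB97M-V/def2-TZVP on geometries from B3LYP-D3(BJ)/def2-SVP in the gas phase, and a barrier is counted from the minimum at the reactant end of the path. The two fragments lie at a reaction energy in electronic energy between the minima at the two ends of the path at ωB97M-V/def2-TZVP//B3LYP-D3(BJ)/def2-SVP in the gas phase that comes to 28.8 kcal/mol. The geometry level itself yields a barrier of 85.6 kcal/mol in electronic energy above the minimum at the reactant end of the path at B3LYP-D3(BJ)/def2-SVP in the gas phase. A second functional returns a barrier of 87.0 kcal/mol in electronic energy above the minimum at the reactant end of the path at M06-2X/def2-TZVP//B3LYP-D3(BJ)/def2-SVP in the gas phase. The calculation finally arrives at a barrier of 88.1 kcal/mol in electronic energy above the minimum at the reactant end of the path at ωB97M-V/def2-TZVP//B3LYP-D3(BJ)/def2-SVP in the gas phase. The blind forecast of 68.0 kcal/mol for the barrier in electronic energy above the minimum at the reactant end of the path at ωB97M-V/def2-TZVP//B3LYP-D3(BJ)/def2-SVP in the gas phase lies 20.1 kcal/mol under the calculated value.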